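`CC[CH:6]=[N+:4]=[N-:7].FC(F)[C:3]#[CH:8]>>CC[C@H:6]1[N:4]=[N:7][C:3](C(F)F)=[CH:8]1`

`[CH2:6]=[N+:4]=[N-:7].FC(F)[C:3]#[CH:8]>>FC(F)[C:3]1=[CH:8][CH2:6][N:4]=[N:7]1`

The pair shown is made of two reactions of a single class: from left to right as drawn, a 1,3-dipolar cycloaddition of a diazo compound to an alkyne each time.

The single change between the two structures lies on C6: the ethyl member has an ethyl group there, the hydrogen member a hydrogen atom. On the left-hand side of each reaction stand two separate molecules: the diazo compound with its chain C6, N4, N7, and the alkyne with its triple bond C3-C8, whose C3 bears a difluoromethyl group. The diazo compound has formal charges, plus on N4 and minus on N7. On the right-hand side stands one molecule free of formal charges, a ring of five atoms in the sequence C6, N4, N7, C3, C8. In both reactions, C6-C8 and N7-C3 are new bonds, and they close the ring. C6-N4 drops to a single bond. C8-C3 drops from a triple to a double bond. The ethyl group is attached directly to C6, an atom whose bonds change, on both sides of the reaction. On the right-hand side, C6 is a ring atom bonded to N4 and C8, and it bears the ethyl group and one hydrogen atom. In the hydrogen member, C6 bears two hydrogen atoms on each side.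

In the solvent model no structure is relaxed again: reactants and products stand as optimised in the gas phase; the level B3LYP-D3(BJ)/def2-SVP and electronic energy are common to the four reaction energies; for both members the reaction energy is taken between the separate, relaxed molecules of the two sides, right-hand side less left-hand side; reaction energies are ranked with their signs, the more negative being the lower, and not ranked at 1.0 kcal/mol or less apart. In the gas phase the ethyl member shows a reaction energy of -60.3 kcal/mol, the hydrogen member one of -58.6 kcal/mol; the difference comes to 1.7 kcal/mol, and the lower value belongs to the ethyl member. For the reaction energy in a conductor-like polarizable continuum model of acetonitrile the calculation returns -61.1 kcal/mol for the ethyl member and -60.0 kcal/mol for the hydrogen member, so that the ethyl member lies 1.1 kcal/mol lower. Run the hydrogen member's reaction forwards and the ethyl member's backwards, on paper: the energy of that exchange is the hydrogen member's reaction energy less the ethyl member's. From the gas phase to the conductor-like model of acetonitrile, -0.8 kcal/mol is the shift of the ethyl member's reaction energy and -1.4 kcal/mol that of the hydrogen member's; the difference reads +1.7 kcal/mol in the gas phase and +1.1 kcal/mol in the conductor-like model of acetonitrile and so changes by 0.6 kcal/mol. Within the class (329 counted pairs from 315 reactions), a reaction energy shifts by 1.0 kcal/mol in the median, a difference by 0.6 kcal/mol (sizes only); eight in ten differences change by 1.6 kcal/mol at most; 261 pairs can be ranked in the gas phase, and in the conductor-like model of acetonitrile the ranking is unchanged in 227, reversed in none and lost, as too close, in 34; that count includes this pair. If a further pair from the class is to be judged, take the difference in the conductor-like model of acetonitrile to be its value in the gas phase: within 1.6 kcal/mol of that value eight times out of ten; in 227 of the 261 ranked pairs the lower member stays the same; the 0.6 kcal/mol of a difference compares with 1.0 kcal/mol for a reaction energy on its own: larger, though not double; agreement between the two settings is counted; the accuracy of the continuum model is a separate matter. For this pair the rule is off by 0.6 kcal/mol, a miss within the 1.6 kcal/mol that covers eight pairs in ten; and the ethyl member keeps the lower reaction energy from the gas phase to the conductor-like model of acetonitrile.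

How often such an estimate holds was counted on some computed cases of the class; for further cases it may hold less often.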